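Let us start with what the forecaster could see, and what it could not. It had the drawn structures, the list of bonds that change, the method and the medium, and the questions to answer. It had no number from the calculation. On the board the reactant is `N#Cc1cccc([C@@H:8]2[CH2:1][C:2](=O)[O:3]2)c1`. The four-membered ring contains C8, C1, C2 and O3. C8 carries the aryl group, and the cyano group sits meta to that attachment point. C1 is a methylene carbon, and C2 carries the exocyclic carbonyl oxygen. C1-C2 breaks and C8-O3 breaks. What leaves is `O=C=O`, in which O3-C2 rises to a double bond, and what stays is `[CH2:1]=[CH:8]c1cccc(C#N)c1`, in which C1-C8 rises to a double bond.

Now the reasoning from the structures alone. The forecaster reasoned that the two ring bonds would open in one event, but unevenly. It expected positive character at C8 to be taken up by the aryl group as the carbon-oxygen bond stretches. The departing oxygen, it thought, would be supported by the neighbouring carbonyl group. The forecaster pictured no such help for the carbon-carbon bond, so it expected that bond to be the less stretched of the two. The meta cyano group, in the forecaster's view, would disfavour the positive character at C8 and should push the barrier up somewhat. The forecaster argued that the barrier should stay appreciable, since two sigma bonds would have to be broken along a path whose orbital symmetry it judged unfavourable. The forecaster judged the breaking to be roughly midway in both coordinates, with the product double bonds expected to be only partly formed, so it guessed a central transition state.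

We turn to the optimised geometries, and we take the carbon-carbon bond of the ring to begin with. The ring starts with C1-C2 measuring 1.53 Å at the reactant end of the path, and the saddle point has C1-C2 measuring 1.74 Å at the transition state. On that distance, the forecast of 1.95 Å for C1-C2 came out 0.21 Å too long. Next we look across the ring at the bond between the benzylic carbon and the ring oxygen. Here the calculation finds C8-O3 measuring 1.46 Å at the reactant end of the path, and then C8-O3 measuring 2.22 Å at the transition state. The forecast of 2.15 Å for C8-O3 came out 0.07 Å too short, which counts as a hit.

Lengths are one way to ask how far a bond has come, and bond orders are another. A word on definitions before we use them: the bond orders are of Wiberg's kind, in the IAO basis and the charges are IAO charges, at B3LYP-D3(BJ)/def2-SVP. In these terms, the bond order of C1-C2 at the transition state, 0.61, is larger than that of C8-O3, 0.18. Counted as progress, C1-C2 has covered 35% of the way to its product bond order at the transition state, while C8-O3 has covered 81% of the way to its product bond order. The other two ring bonds can be read in the same way: we find a bond order of 1.23 for C1-C8 and a bond order of 1.49 for O3-C2. The computed path adds that the path has a single stage, and that along the path C1-C2 lags behind C8-O3. Where does the saddle point sit between the two ends? For the pair, on average the two breaking bonds stand at 58% of their change in bond order at the transition state. As to its position, the blind forecast that the transition state would be central holds: this is a central transition state.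

What remains on the board is the height of the climb. For that we need a convention: energies are given in electronic energy with zero-point energy at ωB97M-V/def2-TZVP//B3LYP-D3(BJ)/def2-SVP in the gas phase, unless something else is named, and a barrier is counted from the minimum at the reactant end of the path. The opening of the ring then comes with a 38.4 kcal/mol barrier in electronic energy with zero-point energy above the minimum at the reactant end of the path at ωB97M-V/def2-TZVP//B3LYP-D3(BJ)/def2-SVP in the gas phase. Against that number, the blind forecast of 33.0 kcal/mol for the barrier in electronic energy with zero-point energy above the minimum at the reactant end of the path at ωB97M-V/def2-TZVP//B3LYP-D3(BJ)/def2-SVP in the gas phase came out 5.4 kcal/mol too low.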